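A: Look at the left side of `C[Si](C)(C)OC/[CH:2]=[O+:5]/[BH3-:9]>>C[Si](C)(C)OC[CH2:2][O:5][BH2:9]`. Boron B9 sits on O5 with a formal negative charge and holds H9 and two further hydrogens. O5 carries a formal positive charge and a double bond to C2. C2 bears one hydrogen and a methylene group, and that methylene leads through an oxygen to a silicon with three methyl groups.

B: What has to change on the way to the right side?

A: The step drawn here, read from left to right, is a hydride shift from boron to carbon in the Lewis adduct of a borane and a carbonyl compound. The H9-C2 bond forms and B9-H9 breaks. B9 stays on O5, and C2-O5 drops to a single bond. The right side carries no formal charges.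

B: What would one expect from the structures alone?

A: The forecaster reasoned that the charged oxygen would make C2 strongly electrophilic. It judged the silyl group a spectator. The forecaster argued that the boron-hydrogen bond would have to bend toward carbon, and that this bending should cost energy. The step should also run downhill. The forecaster reasoned that a strong carbon-hydrogen bond would replace a weaker boron-hydrogen bond, and that the loss of charge separation would help further.

B: In which energy do we count?

A: What follows is electronic energy at ωB97M-V/def2-TZVP on geometries from B3LYP-D3(BJ)/def2-SVP in the gas phase wherever nothing else is named, with each barrier counted from the reactant at its lowest located minimum.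

B: How high is the climb, then?

A: The calculation arrives at a barrier of 13.7 kcal/mol in electronic energy above the reactant at its lowest located minimum at ωB97M-V/def2-TZVP//B3LYP-D3(BJ)/def2-SVP in the gas phase. The blind forecast of 11.0 kcal/mol for the barrier in electronic energy above the reactant at its lowest located minimum at ωB97M-V/def2-TZVP//B3LYP-D3(BJ)/def2-SVP in the gas phase was 2.7 kcal/mol too low.

B: Does the count start anywhere else?

A: The path has a starting point of its own. Counted from there, the same saddle point stands at a barrier of 12.5 kcal/mol in electronic energy above the minimum at the reactant end of the path at ωB97M-V/def2-TZVP//B3LYP-D3(BJ)/def2-SVP in the gas phase.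

B: And with other levels on the same geometries?

A: The barrier in electronic energy above the reactant at its lowest located minimum in the gas phase, always with the saddle point and the minima on both sides as optimised at B3LYP-D3(BJ)/def2-SVP, comes to 16.0 kcal/mol at B3LYP-D3(BJ)/def2-SVP, 14.8 kcal/mol at B3LYP-D3(BJ)/6-31G(d), 13.9 kcal/mol at M06-2X/6-311+G(d,p), 15.2 kcal/mol at ωB97X-D/def2-SVP and 13.7 kcal/mol at ωB97M-V/def2-TZVP.

B: Measured against the level of the geometries themselves?

A: In electronic energy in the gas phase, the change from B3LYP-D3(BJ)/def2-SVP to B3LYP-D3(BJ)/6-31G(d)//B3LYP-D3(BJ)/def2-SVP lowers the barrier, counted from the reactant at its lowest located minimum, by 1.2 kcal/mol. Next, in electronic energy in the gas phase, the change from B3LYP-D3(BJ)/def2-SVP to M06-2X/6-311+G(d,p)//B3LYP-D3(BJ)/def2-SVP lowers the barrier, counted from the reactant at its lowest located minimum, by 2.1 kcal/mol. The third comparison is this one: in electronic energy in the gas phase, the change from B3LYP-D3(BJ)/def2-SVP to ωB97X-D/def2-SVP//B3LYP-D3(BJ)/def2-SVP moves the barrier, counted from the reactant at its lowest located minimum, by 0.8 kcal/mol, which counts as about the same.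

B: Now put a continuum solvent around the molecule.

A: Going from the gas phase to a conductor-like polarizable continuum model of acetonitrile at B3LYP-D3(BJ)/def2-SVP, in electronic energy, raises the barrier, counted from the reactant at its lowest located minimum, by 3.4 kcal/mol. The second model gives a parallel entry: going from the gas phase to the SMD (solvation model based on density) continuum model of acetonitrile at B3LYP-D3(BJ)/def2-SVP, in electronic energy, raises the barrier, counted from the reactant at its lowest located minimum, by 3.6 kcal/mol.

B: And the other solvent?

A: Going from the gas phase to a conductor-like polarizable continuum model of toluene at B3LYP-D3(BJ)/def2-SVP, in electronic energy, raises the barrier, counted from the reactant at its lowest located minimum, by 1.8 kcal/mol. With the second model, going from the gas phase to the SMD (solvation model based on density) continuum model of toluene at B3LYP-D3(BJ)/def2-SVP, in electronic energy, raises the barrier, counted from the reactant at its lowest located minimum, by 1.2 kcal/mol.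

B: Where does the step lead?

A: The step comes with a -39.7 kcal/mol reaction energy in electronic energy between the minima at the two ends of the path at ωB97M-V/def2-TZVP//B3LYP-D3(BJ)/def2-SVP in the gas phase. The path also shows a -39.1 kcal/mol reaction energy in electronic energy between the minima at the two ends of the path at B3LYP-D3(BJ)/def2-SVP in the gas phase. The calculation further holds a -40.0 kcal/mol reaction energy in electronic energy between the separate, relaxed molecules of the two sides at ωB97M-V/def2-TZVP//B3LYP-D3(BJ)/def2-SVP in the gas phase. As for the energy of the whole step, the blind forecast of -32.0 kcal/mol for the reaction energy in electronic energy between the separate, relaxed molecules of the two sides at ωB97M-V/def2-TZVP//B3LYP-D3(BJ)/def2-SVP in the gas phase was 8.0 kcal/mol too high.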